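`C[C:5](=O)[O:3]/[C:1](C)=[CH:9]\[C:2](c1cc(F)cc(F)c1)=[O:4]`

The acetyl group of this enol ester sits on O3, and C5 is its carbonyl carbon. O3 is bound to C1, which also carries a methyl group and is double-bonded to the CH carbon C9. Next to C9 stands C2, a ketone carbon with O4 as its oxygen and the difluorophenyl ring as its other substituent. The reaction as drawn is `C[C:5](=O)[O:3]/[C:1](C)=[CH:9]\[C:2](c1cc(F)cc(F)c1)=[O:4]>>C[C:5](=O)[O:4]/[C:2](c1cc(F)cc(F)c1)=[CH:9]\[C:1](C)=[O:3]`. O4-C5 forms and O3-C5 breaks. C2-C9 and C1-O3 each rise to a double bond, while O4-C2 and C9-C1 each drop to a single bond. In the product the ring stays on C2, now an enol carbon, and C1 has become the carbon of a methyl ketone.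

The step drawn here, read from left to right, is a 1,5-shift of an acyl group between the two oxygens of an enol ester of a 1,3-dicarbonyl compound.

The forecaster pictured C5 as a tetrahedral-like carbon bridging O3 and O4 at the transition state. It reasoned that a carbonyl carbon would have to pyramidalise with the leaving oxygen still attached. It also expected the stiff backbone to make the shift harder. For the reaction energy, the forecaster weighed two conjugation patterns. It reasoned that an aryl ketone should gain more from conjugation than a styrene-type alkene. It also thought that the difluorophenyl ring would be a weaker donor into the enol ester. The step was therefore expected to be close to thermoneutral and slightly uphill.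

For all that follows, the level is ωB97M-V/def2-TZVP//B3LYP-D3(BJ)/def2-SVP in the gas phase and the energies are given in electronic energy, unless something else is named; a barrier is counted from the reactant at its lowest located minimum. The calculation finds a 13.9 kcal/mol barrier in electronic energy above the reactant at its lowest located minimum at ωB97M-V/def2-TZVP//B3LYP-D3(BJ)/def2-SVP in the gas phase. The blind forecast of 27.0 kcal/mol for the barrier in electronic energy above the reactant at its lowest located minimum at ωB97M-V/def2-TZVP//B3LYP-D3(BJ)/def2-SVP in the gas phase was 13.1 kcal/mol too high.

Zero-point energy is the vibrational energy that a molecule keeps even at absolute zero. With that term in place, the saddle point stands at a 13.3 kcal/mol barrier in electronic energy with zero-point energy above the reactant at its lowest located minimum at ωB97M-V/def2-TZVP//B3LYP-D3(BJ)/def2-SVP in the gas phase. Enthalpy comes next, with a 12.8 kcal/mol barrier in enthalpy above the reactant at its lowest located minimum at ωB97M-V/def2-TZVP//B3LYP-D3(BJ)/def2-SVP in the gas phase. Passing to free energy brings a 15.3 kcal/mol barrier in free energy (harmonic, 1 atm) above the reactant at its lowest located minimum at ωB97M-V/def2-TZVP//B3LYP-D3(BJ)/def2-SVP in the gas phase. The low modes, handled after Grimme, give a 14.4 kcal/mol barrier in free energy (low modes after Grimme, 1 atm) above the reactant at its lowest located minimum at ωB97M-V/def2-TZVP//B3LYP-D3(BJ)/def2-SVP in the gas phase. The change of standard state comes in with a 15.3 kcal/mol barrier in free energy (harmonic, 1 M) above the reactant at its lowest located minimum at ωB97M-V/def2-TZVP//B3LYP-D3(BJ)/def2-SVP in the gas phase and with a 14.4 kcal/mol barrier in free energy (low modes after Grimme, 1 M) above the reactant at its lowest located minimum at ωB97M-V/def2-TZVP//B3LYP-D3(BJ)/def2-SVP in the gas phase.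

The count can also start from the minimum at the reactant end of the path, and there the calculation shows a 13.9 kcal/mol barrier in electronic energy above the minimum at the reactant end of the path at ωB97M-V/def2-TZVP//B3LYP-D3(BJ)/def2-SVP in the gas phase.

Last comes where the step leads. The separate molecules give a 0.4 kcal/mol reaction energy in electronic energy between the separate, relaxed molecules of the two sides at ωB97M-V/def2-TZVP//B3LYP-D3(BJ)/def2-SVP in the gas phase. The path ends give a 0.3 kcal/mol reaction energy in electronic energy between the minima at the two ends of the path at ωB97M-V/def2-TZVP//B3LYP-D3(BJ)/def2-SVP in the gas phase. The geometry method gives a 0.4 kcal/mol reaction energy in electronic energy between the minima at the two ends of the path at B3LYP-D3(BJ)/def2-SVP in the gas phase. The blind forecast of 1.5 kcal/mol for the reaction energy in electronic energy between the separate, relaxed molecules of the two sides at ωB97M-V/def2-TZVP//B3LYP-D3(BJ)/def2-SVP in the gas phase was 1.1 kcal/mol too high, which counts as a hit.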